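As drawn, each of the two carbons that react carries one methyl group and one hydrogen, in this reaction: `C[CH:5]=[O:8].C/[N:6]=[CH:1]/C>>C[N:6]1[C@H:5](C)[O:8][C@H:1]1C`. A carbon-nitrogen bond forms, a carbon-oxygen bond forms, a carbon-nitrogen double bond becomes a single bond and a carbon-oxygen double bond becomes a single bond: this pattern the step shares with the other members of its class, steps that start from two molecules, all from a public data set, all recomputed at one level. In the steps of one class the same bonds change and the same ones share an atom; the members have at most 9 non-hydrogen atoms. The left-hand molecule is acetaldehyde, `C[CH:5]=[O:8]`, with C5 as its carbonyl carbon and O8 as its carbonyl oxygen, which carries nothing besides C5. The right-hand molecule is an imine, `C/[CH:1]=[N:6]/C`, in which C1 is double-bonded to N6, and N6 carries a methyl group of its own. That methyl group is the one substituent on either heteroatom. Each new bond joins an atom of one molecule to an atom of the other. N6 of the imine bonds to the carbonyl carbon, and N6-C5 forms. O8 bonds to the imine carbon, and C1-O8 forms. In the same step C5-O8 drops to a single bond, and C1-N6 drops to a single bond. The product, `C[C@@H:1]1[O:8][C@@H:5](C)[N:6]1C`, is a four-membered ring of two carbons, one nitrogen and one oxygen. N6 now bears three carbons, O8 bears two, and C5 and C1 each bear one oxygen and one nitrogen and are drawn as stereocentres. In this class two molecules meet at the saddle point; its barriers here are measured from the separated molecules, at B3LYP-D3(BJ)/def2-SVP, gas phase, on that level's own geometries and harmonic frequencies. At absolute zero the vibrations still hold energy, the zero-point energy; its change up to the saddle point corrects the electronic barrier. In electronic energy the barrier is 40.9 kcal/mol, with zero-point energy 43.6 kcal/mol: this step's correction comes to +2.7 kcal/mol. Over 46 counted steps of the class: a median correction of +1.6 kcal/mol, +0.9 kcal/mol to +2.3 kcal/mol for four in five; this step's correction lies over that range. With 1.6 kcal/mol added, the electronic barrier met the barrier with zero-point energy within 0.7 kcal/mol in at least four of five counted steps; the same serves for a further step of the class. Checked on this step itself: 42.5 kcal/mol from the rule, 43.6 kcal/mol from the calculation, a distance of 1.1 kcal/mol, outside the margin.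

How often such an estimate holds was counted on some computed cases of the class; for further cases it may hold less often.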